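I start with what is drawn. The reactant is `CCC1(C)N=N1`, with labels `C[C:1]1([CH2:5][CH3:4])[N:2]=[N:7]1`. C1 sits in a three-membered ring with N2 and N7, and the two nitrogens share a double bond. C1 also carries a methyl group and an ethyl group. The ethyl group runs from C1 to C5 to C4, and H4 is one of the hydrogens on C4. The products are `CC1=NN1` and `C=C`.

Now the bonds. N7-H4 forms. C4-H4 breaks. C1-C5 breaks. C5-C4 rises to a double bond, and that is the ethylene. C1-N2 rises to a double bond. N2-N7 drops to a single bond. The small ring stays closed and the two-carbon piece leaves.

What would one expect from the structures alone? The forecaster reasoned that the ring double bond between the nitrogens should take up H4 willingly. It thought that the product ring should be a poorer arrangement than the starting ring, so the step should run uphill. The forecaster argued that cleaving a carbon-carbon bond and a carbon-hydrogen bond in one event, toward a product above the reactant, should cost a good deal. The forecaster inferred that an uphill step should have a transition state lying late on the path. It pictured a single event in which the hydrogen transfer would run ahead, since the nitrogen would pull H4 over while C1-C5 would only be stretched. The methyl group on C1 was expected to leave that single-event character untouched.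

I fix my conventions and then walk the path. For energies, unless something else is named, an energy here is an electronic energy at B3LYP-D3(BJ)/def2-SVP in the gas phase, and a barrier is counted from the minimum at the reactant end of the path. For the bonds, bond orders are Wiberg bond orders in the IAO basis and charges are IAO charges.

I look at H4 between C4 and N7, and at the link from C1 to the ethyl group. The calculation gives this much on the reactant side: at 24% of the stretch of the path in which the bonds change the electronic energy at B3LYP-D3(BJ)/def2-SVP in the gas phase is 35.7 kcal/mol above the minimum at the reactant end of the path, with N7-H4 at 1.58 Å (bond order 0.15), C4-H4 at 1.15 Å (0.79), C1-C5 at 1.79 Å (0.86).

Next question: where is the top? In the calculation, the transition state lies at 57% of the stretch of the path in which the bonds change. I check the same three bonds at that place: at 57% of the stretch of the path in which the bonds change the electronic energy at B3LYP-D3(BJ)/def2-SVP in the gas phase is 67.0 kcal/mol above the minimum at the reactant end of the path, with N7-H4 at 1.10 Å (bond order 0.76), C4-H4 at 1.75 Å (0.16), C1-C5 at 2.02 Å (0.44). On the position: the blind forecast that the transition state would be late holds: judged by how far the bond changes have come, the transition state is late.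

How high is it, then? The calculation puts the top at a barrier of 67.0 kcal/mol in electronic energy above the minimum at the reactant end of the path at B3LYP-D3(BJ)/def2-SVP in the gas phase. On the same geometries the second method gives a barrier of 73.3 kcal/mol in electronic energy above the minimum at the reactant end of the path at ωB97M-V/def2-TZVP//B3LYP-D3(BJ)/def2-SVP in the gas phase. On the height: the blind forecast of 48.0 kcal/mol for the barrier in electronic energy above the minimum at the reactant end of the path at B3LYP-D3(BJ)/def2-SVP in the gas phase came out 19.0 kcal/mol too low.

Now I go to the product end. I want to see where H4 has settled and how far C5 stands from C1. The calculation finds that at 98% of the stretch of the path in which the bonds change the electronic energy at B3LYP-D3(BJ)/def2-SVP in the gas phase is 57.3 kcal/mol above the minimum at the reactant end of the path, with N7-H4 at 1.04 Å (bond order 0.87), C4-H4 at 1.95 Å (0.05), C1-C5 at 2.42 Å (0.09).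

Does the path pause anywhere between these points? On the shape: the blind forecast that the path would run in one stage holds: along the path the bonds change in one stage.

One question is left, the sequence of the hydrogen shift and the carbon-carbon cleavage. The calculation says that N7-H4 is half changed at 37% of the stretch of the path in which the bonds change and that C1-C5 is half changed at 53% of that stretch. At the top, at the transition state, N7-H4 is further along than C1-C5. On the sequence along the path: the blind forecast that N7-H4 would change before C1-C5 along the path has the numbers leaning its way: they put N7-H4 ahead, though not by enough on every measure for a firm call.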